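Take this step with me: `COC(=O)[N-:9][N+:4](C)=[CH2:1].C1COC([C:6]#[CH:8])O1>>COC(=O)[N:9]1[N:4](C)[CH2:1][CH:8]=[C:6]1C1OCCO1`.

What has to be made? Two new bonds, C1-C8 and N9-C6. What has to give way? Nothing is drawn as broken outright, yet C1-N4 drops to a single bond, and C8-C6, a triple bond on the left, is a double bond on the right. Look at the left-hand partner: N4 bears the positive charge, a methyl group and the double bond to the methylene carbon C1, while N9 bears the negative charge and the methoxycarbonyl group. In the alkyne, C8 is the end carbon with its hydrogen, and C6 carries the dioxolane ring. Join C1 to C8 and N9 to C6, and a ring closes through C1, N4, N9, C6 and C8.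

The step drawn here, read from left to right, is a 1,3-dipolar cycloaddition of an azomethine imine to an alkyne.

The saddle point of this step and the minima on both sides were optimised at B3LYP-D3(BJ)/def2-SVP, and every other level you meet today is a single point on those structures. So what can you ask? How high is the barrier, and how far does that number differ from level to level?

To begin, here the level is B3LYP-D3(BJ)/def2-SVP in the gas phase, energies are told in electronic energy and a barrier is measured from the complex of the two partners, save where something else is named. Your starting number is a 9.1 kcal/mol barrier above the complex of the two partners, in electronic energy at B3LYP-D3(BJ)/def2-SVP in the gas phase. The next level in line gives a 10.3 kcal/mol barrier above the complex of the two partners, in electronic energy at B3LYP/6-31G(d)//B3LYP-D3(BJ)/def2-SVP in the gas phase. Keep that basis set under another functional and you read a 10.3 kcal/mol barrier above the complex of the two partners, in electronic energy at M06-2X/6-31G(d)//B3LYP-D3(BJ)/def2-SVP in the gas phase. Swap the basis set and the calculation returns a 12.7 kcal/mol barrier above the complex of the two partners, in electronic energy at M06-2X/def2-TZVP//B3LYP-D3(BJ)/def2-SVP in the gas phase. The last level in line gives an 11.0 kcal/mol barrier above the complex of the two partners, in electronic energy at ωB97X-D/def2-SVP//B3LYP-D3(BJ)/def2-SVP in the gas phase.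

And the two ends of the path? For the geometry's own level the calculation finds a reaction energy that comes to -59.8 kcal/mol between the minima at the two ends of the path, in electronic energy at B3LYP-D3(BJ)/def2-SVP in the gas phase. The same structures then give a reaction energy that comes to -58.1 kcal/mol between the minima at the two ends of the path, in electronic energy at B3LYP/6-31G(d)//B3LYP-D3(BJ)/def2-SVP in the gas phase, and next a reaction energy that comes to -63.6 kcal/mol between the minima at the two ends of the path, in electronic energy at M06-2X/6-31G(d)//B3LYP-D3(BJ)/def2-SVP in the gas phase. The remaining two levels give a reaction energy that comes to -57.9 kcal/mol between the minima at the two ends of the path, in electronic energy at M06-2X/def2-TZVP//B3LYP-D3(BJ)/def2-SVP in the gas phase, and a reaction energy that comes to -67.6 kcal/mol between the minima at the two ends of the path, in electronic energy at ωB97X-D/def2-SVP//B3LYP-D3(BJ)/def2-SVP in the gas phase.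

Now back to the barrier. How far does each level stand from the geometry's own? Take them in the same order. For the opening single point, set against B3LYP-D3(BJ)/def2-SVP, B3LYP/6-31G(d)//B3LYP-D3(BJ)/def2-SVP raises the barrier, counted from the complex of the two partners, by 1.2 kcal/mol; both barriers are in electronic energy in the gas phase. With the basis set kept, set against B3LYP-D3(BJ)/def2-SVP, M06-2X/6-31G(d)//B3LYP-D3(BJ)/def2-SVP raises the barrier, counted from the complex of the two partners, by 1.2 kcal/mol; both barriers are in electronic energy in the gas phase. Then, with the basis set swapped, set against B3LYP-D3(BJ)/def2-SVP, M06-2X/def2-TZVP//B3LYP-D3(BJ)/def2-SVP raises the barrier, counted from the complex of the two partners, by 3.6 kcal/mol; both barriers are in electronic energy in the gas phase. And at the end of the line, set against B3LYP-D3(BJ)/def2-SVP, ωB97X-D/def2-SVP//B3LYP-D3(BJ)/def2-SVP raises the barrier, counted from the complex of the two partners, by 1.9 kcal/mol; both barriers are in electronic energy in the gas phase.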